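Here on the board stands `c1ccc([C:1]2=[CH:10][C:3](=[O:8])[C:6](=[O:9])[N:7]2c2cccnc2)cc1>>c1ccc(/[C:1]([CH:10]=[C:3]=[O:8])=[N:7]\c2cccnc2)cc1.[C-:6]#[O+:9]`, and the forecaster thought at once of the leaving atom C6. As drawn, from left to right, this step is a loss of carbon monoxide from a pyrrole-2,3-dione to an imidoylketene.

Let us read the drawing slowly before we go on. The ring on the left has five atoms: C1, C10, C3, C6 and N7. C1 carries the phenyl group and N7 carries the pyridyl group. C3 carries O8 and C6 carries O9, and these two carbonyl carbons are joined to each other. C10 is the one ring atom with a hydrogen. On the right the ring is gone. Two bonds break, N7-C6 and C6-C3, and C6 departs with O9 as carbon monoxide. What stays behind is an open chain. In that chain N7-C1 rises to a double bond, C10-C1 drops to a single bond and C3-C10 rises to a double bond.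

Now we follow the forecaster, who had only this drawing to go on. The forecaster reasoned that the two breaking bonds would be unlike each other. It reasoned that C6-C3 should be weak from the start because it joins two carbonyl carbons. That bond was expected to stretch early and to stand past the midpoint at the transition state. The forecaster thought that N7-C6 would be stiffened by the lone pair on nitrogen donating into the carbonyl at C6. That bond was expected to stay substantially intact at the moment of ring opening on the carbon side. The forecaster guessed a length for each of the two, with N7-C6 the shorter. It thought the phenyl group and the pyridyl group would help by conjugating with the new imine and ketene units. It judged this loss of carbon monoxide a demanding thermal process all the same, and it guessed a barrier from that. The forecaster argued that the leaving fragment would have to reorganize toward a triple bond. It concluded that the transition state would be central overall, with one coordinate past the midpoint and the other short of it.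

We leave the forecast there and turn to the calculation. What follows is enthalpy at ωB97M-V/def2-TZVP on geometries from B3LYP-D3(BJ)/def2-SVP in the gas phase wherever nothing else is named, with each barrier counted from the minimum at the reactant end of the path. How high does the path climb from the ring to the open chain and carbon monoxide? The calculation gives a barrier in enthalpy above the minimum at the reactant end of the path at ωB97M-V/def2-TZVP//B3LYP-D3(BJ)/def2-SVP in the gas phase that comes to 37.3 kcal/mol. The blind forecast of 36.0 kcal/mol for the barrier in enthalpy above the minimum at the reactant end of the path at ωB97M-V/def2-TZVP//B3LYP-D3(BJ)/def2-SVP in the gas phase was 1.3 kcal/mol too low, which counts as a hit. The step as a whole comes with a reaction energy in enthalpy between the minima at the two ends of the path at ωB97M-V/def2-TZVP//B3LYP-D3(BJ)/def2-SVP in the gas phase that comes to 22.1 kcal/mol. The path runs in one stage.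

Now the geometry, beginning on the nitrogen side of the departing carbon. The optimised structures show an N7-C6 distance of 1.41 Å at the reactant end of the path and then an N7-C6 distance of 2.12 Å at the transition state. The forecast of 1.75 Å for N7-C6 was 0.37 Å too short. On the carbon side we find a C6-C3 distance of 1.56 Å at the reactant end of the path and then a C6-C3 distance of 2.24 Å at the transition state. The forecast of 2.15 Å for C6-C3 was 0.09 Å too short, which counts as a hit.

Next we ask what the electrons are doing around the ring. By bond order is meant the Wiberg bond order in the IAO basis, by charge the IAO charge, at B3LYP-D3(BJ)/def2-SVP. The backbone of the coming chain has a bond order of 1.60 for N7-C1 at the transition state, a bond order of 1.49 for C3-C10 and a bond order of 1.18 for C10-C1. The departing fragment has a bond order of 2.35 for C6-O9, and the carbonyl on the chain has a bond order of 1.99 for O8-C3. We write the charges up in pairs. The departing carbon shows 0.38 e on C6 at the reactant end of the path, then 0.19 e on C6 at the transition state. The ketene carbon shows 0.30 e on C3 at the reactant end of the path, then 0.44 e on C3 at the transition state. The nitrogen shows -0.17 e on N7 at the reactant end of the path, then -0.24 e on N7 at the transition state.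

What remains of the two bonds that break? The bond order of N7-C6 at the transition state, 0.29, and that of C6-C3, 0.26, are about the same. How far have they come along the path? N7-C6 has covered 75% of the way to its product bond order at the transition state, and C6-C3 has covered 71% of the way to its product bond order. The step carries a synchronicity of 0.97 at the transition state. On average the two breaking bonds stand at 73% of their change in bond order at the transition state. The blind forecast that the transition state would be central does not hold: this is a late transition state.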